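Start at the reactant end, with the two molecules lying side by side and every bond still as drawn. One is the diazo ester `CC[C:1](C(=O)OC)=[N+:7]=[N-:3]`. Its carbon C1 carries an ethyl group and a methyl ester group and is joined to N7, and N7 is joined to the terminal nitrogen N3. The other is `N#C[C:9]#[C:2]C#N`, an alkyne whose two central carbons, C9 and C2, each carry a cyano group. The product is `CC[C@@:1]1(C(=O)OC)[N:7]=[N:3][C:2](C#N)=[C:9]1C#N`, a ring of five atoms in which C1 has become a carbon with four different neighbours.

Reading one drawing against the other gives the list of changes. C1-C9 forms and N3-C2 forms, and these two new bonds close the ring. The triple bond C9-C2 drops to a double bond, and the double bond C1-N7 drops to a single bond. The reacting atoms C1, N7, N3, C2 and C9 make up a ring of five at the transition state, and the shape found there in the calculation has the ester carbonyl group s-trans to the C1-N7 bond.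

That leaves several things open. Does the ring close in a single pass, or is there a stop on the way? Where along the bond changes does the top of the hill sit? How long are the two new bonds there, and how high is the top?

Two conventions are needed for the numbers. For the bonds, the bond orders are of Wiberg's kind, in the IAO basis. For the energies, energies are given in electronic energy at B3LYP-D3(BJ)/def2-SVP in the gas phase, unless something else is named, and a barrier is counted from the complex of the two partners.

On the question of a stop along the way, the path runs in one stage. There is then a single summit to find, and the things to look at in the molecule there are the two gaps, from C1 to C9 and from N3 to C2. The calculation finds that at 39% of the stretch of the path in which the bonds change the electronic energy at B3LYP-D3(BJ)/def2-SVP in the gas phase is 15.2 kcal/mol above the complex of the two partners, with C1-C9 at 2.19 Å (bond order 0.32), N3-C2 at 2.30 Å (0.25). This point is the summit itself, as the transition state comes at 39% of the stretch of the path in which the bonds change. As for its place between the two ends, judged by how far the bond changes have come, the transition state is early.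

The height of that summit is what decides how willingly the two partners react. The path itself has a barrier of 15.2 kcal/mol in electronic energy above the complex of the two partners at B3LYP-D3(BJ)/def2-SVP in the gas phase. A second method applied to the same geometries returns a barrier of 15.0 kcal/mol in electronic energy above the complex of the two partners at ωB97M-V/def2-TZVP//B3LYP-D3(BJ)/def2-SVP in the gas phase.

How do the two new bonds fare beyond the summit? Each has a midpoint of its own: C1-C9 reaches half of its change at 50% of the stretch of the path in which the bonds change, and N3-C2 reaches half of its change at 62% of that stretch.

What remains is the product end, where the ring is closed and the question is what lengths the two gaps have settled to and where the energy stands. Computed for that end, at 98% of the stretch of the path in which the bonds change the electronic energy at B3LYP-D3(BJ)/def2-SVP in the gas phase is 24.4 kcal/mol below the complex of the two partners, with C1-C9 at 1.57 Å (bond order 0.93), N3-C2 at 1.54 Å (0.98).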